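Start with the groups that sit on the reacting atoms in this step, drawn here in full: `O=C1CC[N+:9](=[CH2:3])[N-:1]1.CC[C:7](C)=[CH2:8]>>CC[C@:7]1(C)[N:1]2C(=O)CC[N:9]2[CH2:3][CH2:8]1`. As drawn, from left to right, this step is a 1,3-dipolar cycloaddition of an azomethine imine to an alkene. What do you see in the one molecule, `[CH2:3]=[N+:9]1CCC(=O)[N-:1]1`? It is a five-membered ring of two adjacent nitrogens, two methylene carbons and a carbonyl carbon. N1 carries the negative formal charge and is bonded to the carbonyl carbon; N9 carries the positive formal charge and holds C3, a methylene end, by a double bond. And the other molecule, `[CH2:8]=[C:7](C)CC`? C8 is a methylene end, double-bonded to C7, and C7 bears a methyl group and an ethyl group. Which bonds change? Two bonds form, C3-C8 and N1-C7. C3-N9 drops to a single bond, and so does C8-C7. What do you get? The product is `CC[C@@:7]1(C)[CH2:8][CH2:3][N:9]2CCC(=O)[N:1]21`, where neither nitrogen carries a formal charge, and N1, C7, C8, C3 and N9 make a new five-membered ring that shares both nitrogens with the old one. C7 is drawn there as a stereocentre. The structures are the gas-phase ones throughout, and a solvent model is laid on them in single-point calculations; barriers are heights above the separated molecules; the barriers told here are electronic energies, all at B3LYP-D3(BJ)/def2-SVP. This step's barrier stands at 3.0 kcal/mol in the gas phase and at 5.2 kcal/mol in a conductor-like polarizable continuum model of toluene, and the shift is +2.2 kcal/mol. With 222 steps of this class counted, the median shift of the barrier is +1.6 kcal/mol; eight of ten lie between +0.8 kcal/mol and +2.6 kcal/mol; this step belongs to those counted and lies within that span. For a further step that belongs to this class, to get the barrier in the conductor-like model of toluene, add 1.6 kcal/mol to the one in the gas phase; the margin that goes with the estimate is 1.0 kcal/mol (so far does the span reach from its median); no error of a continuum model is in that margin, only the spread of the shift; at 1.0 kcal/mol the margin is over half of the median's 1.6 kcal/mol: the rule says which way the barrier shifts rather than how far. With this step's own numbers the rule reads 3.0 kcal/mol plus 1.6 kcal/mol, or 4.6 kcal/mol, and the calculation in the conductor-like model of toluene has 5.2 kcal/mol, and that leaves 0.6 kcal/mol, inside the margin; without the 1.6 kcal/mol of the rule the gap is 2.2 kcal/mol.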